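Two bonds have to be made in `C1CC1[N+:7](=[CH2:6])[O-:9].C/[CH:1]=[CH:2]/C>>C[C@@H:1]1[CH2:6][N:7](C2CC2)[O:9][C@H:2]1C`: C6-C1 and O9-C2. Each new bond joins an end of one molecule to an end of the other. What gives way is double-bond character: C6-N7 drops to a single bond, and C1-C2 drops to a single bond.

Reading the drawing from left to right, C6 is a methylene end joined to N7. N7 carries the three-membered ring and a formal positive charge, and O9, bonded to N7, carries a formal negative charge. In the second molecule, C1 and C2 each bear one methyl group. On the product side those atoms sit in a five-membered ring, running C1, C6, N7, O9, C2 and back to C1. Both formal charges are gone, the three-membered ring is still on N7, and a methyl group is still on C1 and on C2.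

As drawn, from left to right, this step is a 1,3-dipolar cycloaddition of a nitrone to an alkene.

Before I plan anything around a number from a paper, I ask which level it came from. So, how high is the barrier for this one step? And how far does that number differ from level to level?

The saddle point and the minima on both sides were optimised at B3LYP-D3(BJ)/def2-SVP, and at the saddle point the reacting atoms form a ring of five atoms. Every other level is a single point on those structures.

Unless something else is named, barriers are counted from the separated molecules and given in electronic energy, in the gas phase, at B3LYP-D3(BJ)/def2-SVP.

For the step itself, the calculation has a 9.0 kcal/mol barrier at B3LYP-D3(BJ)/def2-SVP in the gas phase, in electronic energy, above the separated molecules. Of the single points, the first gives an 8.9 kcal/mol barrier at B3LYP-D3(BJ)/6-31G(d)//B3LYP-D3(BJ)/def2-SVP in the gas phase, in electronic energy, above the separated molecules. The second comes to a 13.1 kcal/mol barrier at M06-2X/6-311+G(d,p)//B3LYP-D3(BJ)/def2-SVP in the gas phase, in electronic energy, above the separated molecules. The third comes to a 13.7 kcal/mol barrier at ωB97X-D/6-311+G(d,p)//B3LYP-D3(BJ)/def2-SVP in the gas phase, in electronic energy, above the separated molecules.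

Now the other end of the path: what separates the ring product from the two starting molecules? Here the optimised structures yield a reaction energy of -31.4 kcal/mol at B3LYP-D3(BJ)/def2-SVP in the gas phase, in electronic energy, between the separate, relaxed molecules of the two sides. The first single point gives a reaction energy of -32.9 kcal/mol at B3LYP-D3(BJ)/6-31G(d)//B3LYP-D3(BJ)/def2-SVP in the gas phase, in electronic energy, between the separate, relaxed molecules of the two sides. The second brings a reaction energy of -36.4 kcal/mol at M06-2X/6-311+G(d,p)//B3LYP-D3(BJ)/def2-SVP in the gas phase, in electronic energy, between the separate, relaxed molecules of the two sides. The third brings a reaction energy of -34.7 kcal/mol at ωB97X-D/6-311+G(d,p)//B3LYP-D3(BJ)/def2-SVP in the gas phase, in electronic energy, between the separate, relaxed molecules of the two sides.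

Back to the barrier, with the single points in the same order: how far does each one stand from the figure at the level where the structures were optimised, and in which direction?

With B3LYP-D3(BJ)/def2-SVP as the reference, B3LYP-D3(BJ)/6-31G(d)//B3LYP-D3(BJ)/def2-SVP moves the barrier, counted from the separated molecules, by no more than 0.1 kcal/mol, in electronic energy in the gas phase: the two values count as about the same. Next in line, with B3LYP-D3(BJ)/def2-SVP as the reference, M06-2X/6-311+G(d,p)//B3LYP-D3(BJ)/def2-SVP gives a barrier, counted from the separated molecules, that is 4.1 kcal/mol higher, in electronic energy in the gas phase. And for the third single point, with B3LYP-D3(BJ)/def2-SVP as the reference, ωB97X-D/6-311+G(d,p)//B3LYP-D3(BJ)/def2-SVP gives a barrier, counted from the separated molecules, that is 4.7 kcal/mol higher, in electronic energy in the gas phase.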